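`N#CC[C:7]1=[CH:1][CH:2]=[CH:3][C@H:6]1[SiH3:4]>>N#CC[C:7]1([SiH3:4])[CH:1]=[CH:2][CH:3]=[CH:6]1`

`F[C:7]1=[CH:1][CH:2]=[CH:3][C@H:6]1[SiH3:4]>>F[C:7]1([SiH3:4])[CH:1]=[CH:2][CH:3]=[CH:6]1`

One class holds both reactions shown: taken from left to right as drawn, either one is a [1,5]-sigmatropic shift of a silyl group around a cyclopentadiene ring.

The cyanomethyl member and the fluoro member share a five-membered carbon ring bearing a silyl group. On the left-hand side of each reaction the silicon, Si4, is bonded to C6, a ring carbon that also carries a hydrogen; on the right-hand side it is bonded to C7. The Si4-C7 bond is new on the right-hand side, and the Si4-C6 bond is gone. C7-C1 and C2-C3, double bonds on the left-hand side, drop to single bonds; C1-C2 and C6-C3 rise to double bonds. The one group that is changed stands on C7: a cyanomethyl group in the cyanomethyl member, a fluorine atom in the fluoro member. On the left-hand side this group is on the ring carbon next to C6, the atom that bears Si4; on the right-hand side it shares C7 with Si4.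

Structures are not part of the comparison: reactants and products are those optimised at B3LYP-D3(BJ)/def2-SVP for both levels; what is compared throughout is the electronic reaction energy in the gas phase; two reaction energies within 1.0 kcal/mol of each other are too close to call; otherwise the more negative one is named as the lower; either member's reaction energy is a difference between the reactant and the product, each at its lowest located minimum: right-hand side less left-hand side.

The cyanomethyl member's reaction energy at B3LYP-D3(BJ)/def2-SVP amounts to 3.5 kcal/mol, the fluoro member's to 9.3 kcal/mol, so that the cyanomethyl member lies 5.8 kcal/mol lower.

At ωB97M-V/def2-TZVP, 3.1 kcal/mol is computed as the reaction energy of the cyanomethyl member, 8.4 kcal/mol as that of the fluoro member; the two differ by 5.3 kcal/mol, with the cyanomethyl member the lower.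

The difference, the fluoro member's reaction energy less the cyanomethyl member's, is what a formal exchange would cost or give: the fluoro member's reaction forwards together with the cyanomethyl member's backwards.

The cyanomethyl member's reaction energy shifts by -0.4 kcal/mol between B3LYP-D3(BJ)/def2-SVP and ωB97M-V/def2-TZVP; the fluoro member's shifts by -0.9 kcal/mol; that takes the difference from +5.8 kcal/mol to +5.3 kcal/mol: a change of 0.5 kcal/mol.

Within the class (132 counted pairs from 107 reactions), this change of level shifts a reaction energy by 0.9 kcal/mol and the difference within a pair by 0.9 kcal/mol, median sizes; in eight pairs out of ten the difference changes by at most 1.6 kcal/mol; of 112 pairs with a lower member at B3LYP-D3(BJ)/def2-SVP, that member is still the lower at ωB97M-V/def2-TZVP in 106, the other one in none, and the call is too close in 6; that count includes this pair.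

On a further pair from this class, the difference at B3LYP-D3(BJ)/def2-SVP is kept as the estimate at ωB97M-V/def2-TZVP, with 1.6 kcal/mol either way covering eight cases out of ten; the ranking is kept in 106 of 112 ranked pairs; single reaction energies are shifted no more than differences in this class: 0.9 kcal/mol against 0.9 kcal/mol in the median; agreement between the two settings is counted; the accuracy of either level is a separate matter.

This pair: a change of 0.5 kcal/mol in the difference, within the 1.6 kcal/mol that covers eight pairs in ten; the cyanomethyl member stays the lower member, at B3LYP-D3(BJ)/def2-SVP and at ωB97M-V/def2-TZVP.

How often such an estimate holds was counted on some computed cases of the class; for further cases it may hold less often.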